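`O=[N+]([O-])c1cccc([N:3]=[N+:9]=[N-:2])c1.c1coc([C:5]#[CH:7])n1`

Notes to self on this azide and alkyne pair. On the azide side, N3 carries a benzene ring, and that ring has a nitro group meta to N3. N9 is the middle nitrogen and N2 is the free end of the azide. On the alkyne side, C5 carries an oxazole ring through the carbon between the ring oxygen and the ring nitrogen, and C7 carries a hydrogen. The reaction as drawn: `O=[N+]([O-])c1cccc([N:3]=[N+:9]=[N-:2])c1.c1coc([C:5]#[CH:7])n1>>O=[N+]([O-])c1cccc(-[n:3]2[n:9][n:2][cH:7][c:5]2-c2ncco2)c1`.

As drawn, from left to right, this step is a 1,3-dipolar cycloaddition of an azide to an alkyne.

The bonds that form are N3-C5 and N2-C7. The benzene ring on N3 and the oxazole on C5 therefore end up on neighbouring atoms of the new ring.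

The forecaster reasoned that the nitro group would pull electron density from the azide and that the oxazole would lower the alkyne orbitals. It concluded that both partners would be somewhat electron-poor and that the orbital match would be weakly polarised. It reasoned that bending the linear azide and the linear alkyne toward the ring would govern the barrier. It thought that the two ring substituents on neighbouring atoms would nudge the barrier upward. The forecaster reasoned that trading two pi bonds for two new single bonds would release energy and that closing the new ring and consuming the azide should add to it. It judged that twisting between the rings would trim that gain slightly.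

Convention for these notes: unless the sentence names something else, read every energy as electronic energy at ωB97M-V/def2-TZVP on geometries from B3LYP-D3(BJ)/def2-SVP in the gas phase and every barrier as measured from the separated molecules. The saddle point of this step stands at a barrier that comes to 17.2 kcal/mol in electronic energy above the separated molecules at ωB97M-V/def2-TZVP//B3LYP-D3(BJ)/def2-SVP in the gas phase. The blind forecast of 26.0 kcal/mol for the barrier in electronic energy above the separated molecules at ωB97M-V/def2-TZVP//B3LYP-D3(BJ)/def2-SVP in the gas phase was 8.8 kcal/mol too high.

Now the same saddle point under other methods. With the saddle point and the minima on both sides kept as optimised at B3LYP-D3(BJ)/def2-SVP, the barrier in electronic energy above the separated molecules in the gas phase comes to 10.7 kcal/mol at B3LYP-D3(BJ)/def2-SVP, 8.9 kcal/mol at B3LYP-D3(BJ)/6-31G(d), 15.3 kcal/mol at M06-2X/6-31G(d), 20.2 kcal/mol at M06-2X/def2-TZVP and 17.2 kcal/mol at ωB97M-V/def2-TZVP. Taking the shifts one at a time, set against B3LYP-D3(BJ)/def2-SVP, B3LYP-D3(BJ)/6-31G(d)//B3LYP-D3(BJ)/def2-SVP lowers the barrier, counted from the separated molecules, by 1.8 kcal/mol; both barriers are in electronic energy in the gas phase. Next, set against B3LYP-D3(BJ)/def2-SVP, M06-2X/6-31G(d)//B3LYP-D3(BJ)/def2-SVP raises the barrier, counted from the separated molecules, by 4.6 kcal/mol; both barriers are in electronic energy in the gas phase. Then, set against B3LYP-D3(BJ)/def2-SVP, M06-2X/def2-TZVP//B3LYP-D3(BJ)/def2-SVP raises the barrier, counted from the separated molecules, by 9.5 kcal/mol; both barriers are in electronic energy in the gas phase.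

The step ends at the product `O=[N+]([O-])c1cccc(-n2nncc2-c2ncco2)c1`, so the remaining question is where that lies in energy. The path shows a reaction energy that comes to -62.1 kcal/mol in electronic energy between the minima at the two ends of the path at B3LYP-D3(BJ)/def2-SVP in the gas phase. It also shows a reaction energy that comes to -64.8 kcal/mol in electronic energy between the minima at the two ends of the path at ωB97M-V/def2-TZVP//B3LYP-D3(BJ)/def2-SVP in the gas phase. The separate molecules give a reaction energy that comes to -73.0 kcal/mol in electronic energy between the separate, relaxed molecules of the two sides at ωB97M-V/def2-TZVP//B3LYP-D3(BJ)/def2-SVP in the gas phase. The blind forecast of -55.0 kcal/mol for the reaction energy in electronic energy between the separate, relaxed molecules of the two sides at ωB97M-V/def2-TZVP//B3LYP-D3(BJ)/def2-SVP in the gas phase was 18.0 kcal/mol too high.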